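Draw this step on your board and keep it in view: `C[C@:6]1(c2ccccn2)[CH2:8][C:5](=O)[O:1]1>>C[C:6](c1ccccn1)=[CH2:8].O=[C:5]=[O:1]`. The forecaster thought of a small lactone ring that would split in one motion into an alkene and carbon dioxide. What do you see in the drawing? The reactant is `C[C@:6]1(c2ccccn2)[CH2:8][C:5](=O)[O:1]1`, and its ring has four atoms: O1, C5, C8 and C6. C6 carries a methyl group and a pyridyl ring, C8 is a methylene, and C5 carries the carbonyl oxygen. The products are `[CH2:8]=[C:6](C)c1ccccn1` and `O=[C:5]=[O:1]`. C8-C5 breaks, and C6-O1 breaks. C8-C6 rises to a double bond, and O1-C5 rises to a double bond.

So how high should the climb be? The forecaster reasoned that opening the small ring and gaining carbon dioxide would drive the step. It argued that two sigma bonds must still be reorganised into two pi bonds, so a barrier should remain. The forecaster reasoned that the methyl and pyridyl groups on C6 should make the climb easier than in the unsubstituted ring. The forecaster judged the pyridyl ring a weaker donor than a plain phenyl ring because of its nitrogen, so that help should stay moderate.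

Which bond should loosen sooner? The forecaster expected both groups to stabilise positive charge at C6, so C6-O1 should go ahead of C8-C5. The forecaster expected C6-O1 to stretch considerably, and it expected C8-C5 to lag somewhat behind. And what should the transition state look like? The forecaster pictured both bonds about midway between bonded and separated, and it pictured the new pi bonds as partly formed. The forecaster concluded that the transition state would be central along the path.

Now open the calculation, and note the ground rules with me: what follows is electronic energy at ωB97M-V/def2-TZVP on geometries from B3LYP-D3(BJ)/def2-SVP in the gas phase wherever nothing else is named, with each barrier counted from the minimum at the reactant end of the path. Take the step from end to end, and you have a reaction energy in electronic energy between the minima at the two ends of the path at ωB97M-V/def2-TZVP//B3LYP-D3(BJ)/def2-SVP in the gas phase that comes to -9.4 kcal/mol. How high is the pass between those two ends? The barrier in electronic energy above the minimum at the reactant end of the path in the gas phase, always with the saddle point and the minima on both sides as optimised at B3LYP-D3(BJ)/def2-SVP, comes to 32.5 kcal/mol at B3LYP-D3(BJ)/def2-SVP, 33.0 kcal/mol at B3LYP/6-31G(d), 31.9 kcal/mol at B3LYP-D3(BJ)/6-31G(d), 40.9 kcal/mol at ωB97X-D/def2-SVP and 39.4 kcal/mol at ωB97M-V/def2-TZVP. The blind forecast of 36.0 kcal/mol for the barrier in electronic energy above the minimum at the reactant end of the path at ωB97M-V/def2-TZVP//B3LYP-D3(BJ)/def2-SVP in the gas phase lies 3.4 kcal/mol under the calculated value.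

Now walk up to the pass itself. How many stages are there on the way? The path has a single stage. Trace the carbon-carbon bond of the ring along that path: you meet C8-C5 measuring 1.52 Å at the reactant end of the path, and then C8-C5 measuring 1.71 Å at the transition state. The forecast of 1.95 Å for C8-C5 is 0.24 Å longer than the calculated value. Do the same for the carbon-oxygen bond of the ring, and you meet C6-O1 measuring 1.48 Å at the reactant end of the path, and then C6-O1 measuring 2.26 Å at the transition state. The forecast of 2.05 Å for C6-O1 is 0.21 Å shorter than the calculated value.

Lengths are one ruler, and you have a second one in the electrons. For that ruler, the charges are IAO charges and the bond orders are of Wiberg's kind, in the IAO basis, at B3LYP-D3(BJ)/def2-SVP. Look at the two bonds on their way out: the optimised structure has C8-C5 with a bond order of 0.65 at the transition state and C6-O1 with a bond order of 0.14. What about the pair headed for double bonds? There you find C8-C6 with a bond order of 1.19 and O1-C5 with a bond order of 1.49.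

Next, the atoms, with each charge set beside the value for the same atom in the reactant. O1 carries -0.38 e on O1 at the reactant end of the path, and then -0.54 e on O1 at the transition state. C6 carries 0.23 e on C6 at the reactant end of the path, and then 0.25 e on C6 at the transition state. C8 carries -0.33 e on C8 at the reactant end of the path, and then -0.37 e on C8 at the transition state. C5 carries 0.53 e on C5 at the reactant end of the path, and then 0.56 e on C5 at the transition state.

How far has each breaking bond come? C8-C5 has made 32% of its change in bond order. C6-O1 has made 84% of its change in bond order. On average the two breaking bonds stand at 58% of their change in bond order. So where on the path does the pass stand? The blind forecast that the transition state would be central holds: this is a central transition state.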